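How high is the barrier of the step `c1c[cH:4][n:9][n:8][cH:1]1.C[C:5]#[C:3]Br>>C[c:5]1[cH:1]cc[cH:4][c:3]1Br.[N:8]#[N:9]`, and how far does that number differ from one level of theory to the next on one set of structures?

Two bonds have to be made, C1-C5 and C4-C3, and two have to be broken, C1-N8 and N9-C4. In the six-membered ring of the left-hand partner, N8 and N9 are neighbours, flanked by C1 and C4. The alkyne brings C5, which carries the methyl group, and C3, which carries the bromine. C5 and C3 stay bonded and become atoms of the new benzene ring, while N8 and N9 stay bonded and leave as dinitrogen. The step drawn here, read from left to right, is a Diels-Alder reaction of a triazine or pyridazine with an alkyne in which dinitrogen leaves in the same kinetic step. From the saddle point the path followed at this level leads down to the aromatic ring and dinitrogen and passes the bicyclic adduct's geometry without stopping at a minimum.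

The saddle point and the minima on both sides were optimised at B3LYP-D3(BJ)/def2-SVP in the gas phase, and every other level is a single point on those geometries. What barrier does each level assign to this saddle point? How far does each stand from the geometry's own level? What does the dispersion term contribute?

Read every energy as electronic energy at B3LYP-D3(BJ)/def2-SVP in the gas phase unless the sentence names something else, and every barrier as measured from the separated molecules. On the optimised structures, the saddle point carries a 27.2 kcal/mol barrier above the separated molecules, in electronic energy at B3LYP-D3(BJ)/def2-SVP in the gas phase. The first single point assigns it a 35.2 kcal/mol barrier above the separated molecules, in electronic energy at B3LYP/6-31G(d)//B3LYP-D3(BJ)/def2-SVP in the gas phase. The second single point assigns it a 36.6 kcal/mol barrier above the separated molecules, in electronic energy at B3LYP/def2-SVP//B3LYP-D3(BJ)/def2-SVP in the gas phase. A third yields a 31.6 kcal/mol barrier above the separated molecules, in electronic energy at M06-2X/def2-TZVP//B3LYP-D3(BJ)/def2-SVP in the gas phase. The fourth yields a 30.6 kcal/mol barrier above the separated molecules, in electronic energy at ωB97M-V/def2-TZVP//B3LYP-D3(BJ)/def2-SVP in the gas phase.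

Now the two ends of the step, taken in the same order. The optimised minima have a -102.4 kcal/mol reaction energy between the separate, relaxed molecules of the two sides, in electronic energy at B3LYP-D3(BJ)/def2-SVP in the gas phase. The first single point assigns a -98.6 kcal/mol reaction energy between the separate, relaxed molecules of the two sides, in electronic energy at B3LYP/6-31G(d)//B3LYP-D3(BJ)/def2-SVP in the gas phase. The second assigns a -98.0 kcal/mol reaction energy between the separate, relaxed molecules of the two sides, in electronic energy at B3LYP/def2-SVP//B3LYP-D3(BJ)/def2-SVP in the gas phase. The third comes to a -103.7 kcal/mol reaction energy between the separate, relaxed molecules of the two sides, in electronic energy at M06-2X/def2-TZVP//B3LYP-D3(BJ)/def2-SVP in the gas phase. The fourth comes to a -105.8 kcal/mol reaction energy between the separate, relaxed molecules of the two sides, in electronic energy at ωB97M-V/def2-TZVP//B3LYP-D3(BJ)/def2-SVP in the gas phase.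

That leaves the shifts of the barrier, again in the same order. For the first single point, set against B3LYP-D3(BJ)/def2-SVP, B3LYP/6-31G(d)//B3LYP-D3(BJ)/def2-SVP raises the barrier, counted from the separated molecules, by 8.0 kcal/mol, both in electronic energy in the gas phase. For the dispersion term, at B3LYP-D3(BJ)/def2-SVP, in electronic energy, the D3(BJ) dispersion term lowers the barrier, counted from the separated molecules, by 9.4 kcal/mol. For the third single point, set against B3LYP-D3(BJ)/def2-SVP, M06-2X/def2-TZVP//B3LYP-D3(BJ)/def2-SVP raises the barrier, counted from the separated molecules, by 4.4 kcal/mol, both in electronic energy in the gas phase. And for the fourth, set against B3LYP-D3(BJ)/def2-SVP, ωB97M-V/def2-TZVP//B3LYP-D3(BJ)/def2-SVP raises the barrier, counted from the separated molecules, by 3.4 kcal/mol, both in electronic energy in the gas phase.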